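`C[C:3](=[O:5])[CH:7]=[C:10]=[O:2].FC(F)(F)[C:8]#[CH:9]>>C[c:3]1[o:5][cH:9][c:8](C(F)(F)F)[c:10](=[O:2])[cH:7]1`

`C[C:3](=[O:5])[CH:7]=[C:10]=[O:2].C[C:8]#[CH:9]>>C[c:3]1[o:5][cH:9][c:8](C)[c:10](=[O:2])[cH:7]1`

Read from left to right, both reactions drawn here are of one class: each is a [4+2] cycloaddition of an alpha-oxoketene with an alkyne to a 4H-pyran-4-one.

Same in both reactions: the alpha-oxoketene. It has a methyl group on C3, a ketone carbonyl from C3 to O5, a hydrogen on C7, and C10 as the ketene carbon, double-bonded to C7 and to O2. The alkyne has its triple bond between C8 and C9, and C9 carries a hydrogen in each case. Two bonds form: O5-C9 and C10-C8. No bond breaks. In the same step, O5-C3 drops to a single bond, C7-C10 drops to a single bond, C9-C8 drops to a double bond and C3-C7 rises to a double bond. The one change sits on the alkyne: C8 bears a trifluoromethyl group in the trifluoromethyl member and a methyl group in the methyl member. Note for later: C8 is a reacting atom, one end of the new bond C10-C8, and the varied group sits directly on it. The methyl group on C3 is a separate group, present in both members. Each product has a six-membered ring of C3, O5, C9, C8, C10 and C7, with O2 on C10 as a ring ketone and the varied group still on C8.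

The numbers compared are barriers at B3LYP-D3(BJ)/def2-SVP in the gas phase; a barrier means, for both members, the height above the separated molecules; two barriers that lie 1.0 kcal/mol or less apart count as too close to call; one set of geometries, from B3LYP-D3(BJ)/def2-SVP, serves both kinds of energy, and the harmonic frequencies come from there too; 298.15 K and 1 atm, ideal gas, are the conditions of the free energies; the free energy, unlike the electronic energy, counts that two separate molecules give up free motion to reach one saddle point.

The barriers in electronic energy are 13.8 kcal/mol for the trifluoromethyl member and 16.5 kcal/mol for the methyl member; between the two lies a gap of 2.7 kcal/mol, the trifluoromethyl member being the lower.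

In free energy one finds a barrier of 26.3 kcal/mol for the trifluoromethyl member and of 28.8 kcal/mol for the methyl member, a gap of 2.5 kcal/mol with the trifluoromethyl member as the lower.

The barriers move by +12.5 kcal/mol for the trifluoromethyl member and by +12.3 kcal/mol for the methyl member between electronic energy and free energy; the gap, the methyl member's barrier less the trifluoromethyl member's, goes from +2.7 kcal/mol to +2.5 kcal/mol: a move of 0.2 kcal/mol.

Across 299 counted pairs of 216 reactions in this class, the median size of a barrier's move is 12.7 kcal/mol, that of a gap's move 0.5 kcal/mol; 0.8 kcal/mol or less is the move of eight gaps in ten; 196 of the pairs have a gap that is called in electronic energy: in free energy the order is kept in 170 of these, turned round in none and too close to call in 26; the count takes in this pair too.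

Turning to a further pair of the class, carry the gap over from electronic energy to free energy unchanged and allow 0.8 kcal/mol, which covers eight cases of ten; the barriers themselves move at least twice as far: 12.7 kcal/mol in the median against 0.5 kcal/mol; these numbers leave aside how near the harmonic treatment comes to the truth.

This pair's gap moves by 0.2 kcal/mol, within the allowance of 0.8 kcal/mol; the pair's order holds: the trifluoromethyl member has the lower barrier in electronic energy and in free energy.

How often such an estimate holds was counted on some computed cases of the class; for further cases it may hold less often.

The electronic barriers are better taken from ωB97M-V/def2-TZVP, which on the same geometries gives 21.4 kcal/mol for the trifluoromethyl member and 25.0 kcal/mol for the methyl member.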